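`COC/[C:1]([C:7](C(F)(F)F)=[O:5])=[C:9](\C)[O:6][C:8](C)=O`

Start with what the drawing gives you. C9 carries a methyl group and the oxygen O6, and O6 carries the acetyl carbon C8. C7 carries a trifluoromethyl group and is double-bonded to O5. Between them stands C1, which carries the methoxymethyl group and is double-bonded to C9. Here is the step as drawn: `COC/[C:1]([C:7](C(F)(F)F)=[O:5])=[C:9](\C)[O:6][C:8](C)=O>>COC/[C:1](=[C:7](\C(F)(F)F)[O:5][C:8](C)=O)[C:9](C)=[O:6]`.

As drawn, from left to right, this step is a 1,5-shift of an acyl group between the two oxygens of an enol ester of a 1,3-dicarbonyl compound.

What has to change? O5-C8 forms and O6-C8 breaks. C1-C9 drops to a single bond and C7-C1 rises to a double bond. O5-C7 drops to a single bond and C9-O6 rises to a double bond.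

How high should the barrier be? The forecaster reasoned that the partial breaking of a strong carbon-oxygen single bond would have to be paid for. It expected a further cost for distorting the planar conjugated chain. The forecaster thought that the push of the enol oxygen lone pair would ease these costs.

And which side should lie lower? The forecaster argued that a carbonyl next to a trifluoromethyl group would be a poor carbonyl. It expected the methyl ketone of the product to be the more comfortable arrangement. The product was thus expected to lie below the reactant.

Now you can turn to the calculation. Energies are given in electronic energy at ωB97M-V/def2-TZVP//B3LYP-D3(BJ)/def2-SVP in the gas phase, unless something else is named, and a barrier is counted from the reactant at its lowest located minimum.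

What height comes out? You get a 15.6 kcal/mol barrier in electronic energy above the reactant at its lowest located minimum at ωB97M-V/def2-TZVP//B3LYP-D3(BJ)/def2-SVP in the gas phase.

The blind forecast of 27.0 kcal/mol for the barrier in electronic energy above the reactant at its lowest located minimum at ωB97M-V/def2-TZVP//B3LYP-D3(BJ)/def2-SVP in the gas phase lies 11.4 kcal/mol over the calculated value.

Now bring in the vibrations. Zero-point energy leaves you with a 15.1 kcal/mol barrier in electronic energy with zero-point energy above the reactant at its lowest located minimum at ωB97M-V/def2-TZVP//B3LYP-D3(BJ)/def2-SVP in the gas phase. Next comes a 14.5 kcal/mol barrier in enthalpy above the reactant at its lowest located minimum at ωB97M-V/def2-TZVP//B3LYP-D3(BJ)/def2-SVP in the gas phase. The harmonic free energy brings a 16.8 kcal/mol barrier in free energy (harmonic, 1 atm) above the reactant at its lowest located minimum at ωB97M-V/def2-TZVP//B3LYP-D3(BJ)/def2-SVP in the gas phase. Going from electronic energy to free energy (harmonic, 1 atm) at B3LYP-D3(BJ)/def2-SVP in the gas phase raises the barrier, counted from the reactant at its lowest located minimum, by 1.2 kcal/mol.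

What about the soft vibrations? In the treatment of low modes after Grimme, each vibration's entropy lies between that of a harmonic oscillator and that of a free rotor, the softer the vibration the closer to the rotor, while zero-point energy and enthalpy stay harmonic. With that treatment you have a 16.1 kcal/mol barrier in free energy (low modes after Grimme, 1 atm) above the reactant at its lowest located minimum at ωB97M-V/def2-TZVP//B3LYP-D3(BJ)/def2-SVP in the gas phase.

Now change the standard state. The harmonic treatment gives a 16.8 kcal/mol barrier in free energy (harmonic, 1 M) above the reactant at its lowest located minimum at ωB97M-V/def2-TZVP//B3LYP-D3(BJ)/def2-SVP in the gas phase. The low-mode treatment gives a 16.1 kcal/mol barrier in free energy (low modes after Grimme, 1 M) above the reactant at its lowest located minimum at ωB97M-V/def2-TZVP//B3LYP-D3(BJ)/def2-SVP in the gas phase.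

Where does the step lead? The calculation gives a reaction energy of -1.0 kcal/mol in electronic energy between the minima at the two ends of the path at ωB97M-V/def2-TZVP//B3LYP-D3(BJ)/def2-SVP in the gas phase. The geometry level has a reaction energy of 0.1 kcal/mol in electronic energy between the minima at the two ends of the path at B3LYP-D3(BJ)/def2-SVP in the gas phase. The two sides show a reaction energy of 0.4 kcal/mol in electronic energy between the separate, relaxed molecules of the two sides at ωB97M-V/def2-TZVP//B3LYP-D3(BJ)/def2-SVP in the gas phase.

The blind forecast of -4.0 kcal/mol for the reaction energy in electronic energy between the separate, relaxed molecules of the two sides at ωB97M-V/def2-TZVP//B3LYP-D3(BJ)/def2-SVP in the gas phase lies 4.4 kcal/mol under the calculated value.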